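Let us begin with what the board shows us as drawn. The nitro member is `O=[N+]([O-])/[CH:5]=[CH:8]/[CH:1]=[CH2:2].Fc1c(F)c(F)c(C[CH:9]=[O:4])c(F)c1F>>O=[N+]([O-])[C@H:5]1[CH:8]=[CH:1][CH2:2][O:4][C@H:9]1Cc1c(F)c(F)c(F)c(F)c1F`, and the hydrogen member is `[CH2:5]=[CH:8][CH:1]=[CH2:2].Fc1c(F)c(F)c(C[CH:9]=[O:4])c(F)c1F>>Fc1c(F)c(F)c(C[C@@H:9]2[CH2:5][CH:8]=[CH:1][CH2:2][O:4]2)c(F)c1F`. Both use the aldehyde `[O:4]=[CH:9]Cc1c(F)c(F)c(F)c(F)c1F`: C9 is its carbonyl carbon, O4 is its oxygen, and C9 also carries a methylene group bearing a pentafluorophenyl ring. Opposite it stands a chain of four carbons, C5, C8, C1 and C2, drawn with double bonds at C5-C8 and C1-C2. Two bonds form, C5-C9 and C2-O4, so a six-membered ring closes. In the drawn product C8-C1 has become a double bond, while C5-C8, C1-C2 and C9-O4 are single bonds.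

One thing separates the two members: the group on C5, nitro in one and hydrogen in the other. C5 gains a bond, so the change sits directly on a reacting atom. C2, at the other end of the chain, carries the same two hydrogens in both.

The forecaster reasoned that the aldehyde carbonyl would draw mainly on the electron density of the chain. The forecaster argued that the nitro group would drain density from C5 and undermine its attack on C9. It reasoned that conjugation between the nitro group and the chain would have to be given up at an extra cost. The forecaster expected the hydrogen member to have the lower barrier and the nitro member the higher one. It guessed a moderate margin between them.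

Here the level is ωB97M-V/def2-TZVP//B3LYP-D3(BJ)/def2-SVP in the gas phase, energies are told in electronic energy and a barrier is measured from the separated molecules, save where something else is named. The blind forecast that the hydrogen member would have the lower barrier does not hold: the barrier in electronic energy above the separated molecules at ωB97M-V/def2-TZVP//B3LYP-D3(BJ)/def2-SVP in the gas phase for the nitro member, 21.6 kcal/mol, is lower than that for the hydrogen member, 24.1 kcal/mol. As for the margin, the blind forecast of 3.0 kcal/mol for the gap by which the hydrogen member would lie below the other, both barriers taken in electronic energy above the separated molecules at ωB97M-V/def2-TZVP//B3LYP-D3(BJ)/def2-SVP in the gas phase, came out 5.5 kcal/mol too large. For the change on C5 as a whole, the barrier in electronic energy above the separated molecules at ωB97M-V/def2-TZVP//B3LYP-D3(BJ)/def2-SVP in the gas phase of the nitro member lies 2.5 kcal/mol below that of the hydrogen member.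

What do we see at each transition state? By bond order is meant the Wiberg bond order in the IAO basis, by charge the IAO charge, at B3LYP-D3(BJ)/def2-SVP. The transition state is central in both members. We turn then to C5-C9, the bond at the changed carbon. C5-C9 has made 43% of its change in bond order at the transition state of the nitro member, and C5-C9 has made 48% of its change in bond order at the transition state of the hydrogen member. Now we go to the other end of the chain, where C2-O4 forms. The share of its change in bond order that C2-O4 has made at the transition state of the hydrogen member, 35%, is smaller than that at the transition state of the nitro member, 45%. C2-O4 and C5-C9 are about equally far along at the transition state of the nitro member.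

Next we write charges beside the atoms that meet. At the changed carbon, the charge on C5 at the transition state of the hydrogen member, -0.29 e, is more negative than that at the transition state of the nitro member, -0.14 e. At the carbonyl oxygen, the charge on O4 at the transition state of the hydrogen member, -0.45 e, is more negative than that at the transition state of the nitro member, -0.41 e. For the carbonyl carbon we write down C9 with a charge of 0.19 e at the transition state of the nitro member, beside C9 with a charge of 0.17 e at the transition state of the hydrogen member.

Where does each member end up? The reaction energy in electronic energy between the separate, relaxed molecules of the two sides at ωB97M-V/def2-TZVP//B3LYP-D3(BJ)/def2-SVP in the gas phase for the nitro member, -26.6 kcal/mol, is higher than that for the hydrogen member, -29.1 kcal/mol. Beside all this we write a second pair of barriers: the barrier in electronic energy above the separated molecules at B3LYP-D3(BJ)/def2-SVP in the gas phase for the hydrogen member, 17.3 kcal/mol, is higher than that for the nitro member, 14.7 kcal/mol.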